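Let us start with what sits on the reacting atoms. In `CC(C)(C)/[CH:8]=[N+:1](/C)[O-:3]` we have a tert-butyl group on C8 and a methyl group on N1, with N1 bearing the formal positive charge and O3 the formal negative one. In `FC(F)(F)[CH:7]=[CH2:5]` the trifluoromethyl group stands on C7, and C5 is a plain methylene end. Written across the board, the step is `CC(C)(C)/[CH:8]=[N+:1](/C)[O-:3].FC(F)(F)[CH:7]=[CH2:5]>>CC(C)(C)[C@@H:8]1[N:1](C)[O:3][CH2:5][C@H:7]1C(F)(F)F`.

The step drawn here, read from left to right, is a 1,3-dipolar cycloaddition of a nitrone to an alkene.

Reading across, C8-C7 forms and O3-C5 forms, and a ring of five atoms closes in the product. C8-N1 drops to a single bond, and C7-C5 drops to a single bond.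

From the structures one would expect the trifluoromethyl group on C7 to lower the alkene's empty pi orbital, and that should let the nitrone add readily. The tert-butyl group on C8 should raise the barrier somewhat. The forecaster reasoned that two new single bonds at the cost of two pi bonds should make the step strongly downhill, and it thought the loss of the nitrone's conjugation would trim this a little.

Before we talk about heights, we fix our terms: energies are given in electronic energy at ωB97M-V/def2-TZVP//B3LYP-D3(BJ)/def2-SVP in the gas phase and a barrier is counted from the separated molecules, unless something else is named. Our starting value is an 11.9 kcal/mol barrier at ωB97M-V/def2-TZVP//B3LYP-D3(BJ)/def2-SVP in the gas phase, in electronic energy, above the separated molecules. The blind forecast of 14.0 kcal/mol for the barrier in electronic energy above the separated molecules at ωB97M-V/def2-TZVP//B3LYP-D3(BJ)/def2-SVP in the gas phase lies 2.1 kcal/mol over the calculated value.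

Now we walk through the other kinds of energy. Zero-point energy brings us to a 13.4 kcal/mol barrier at ωB97M-V/def2-TZVP//B3LYP-D3(BJ)/def2-SVP in the gas phase, in electronic energy with zero-point energy, above the separated molecules. The enthalpy of activation is the difference in enthalpy between the saddle point and the separated molecules, with zero-point and thermal energy included and entropy left out. Here we have a 12.8 kcal/mol barrier at ωB97M-V/def2-TZVP//B3LYP-D3(BJ)/def2-SVP in the gas phase, in enthalpy, above the separated molecules. The move to free energy takes us to a 26.8 kcal/mol barrier at ωB97M-V/def2-TZVP//B3LYP-D3(BJ)/def2-SVP in the gas phase, in free energy (harmonic, 1 atm), above the separated molecules. The treatment of the low modes brings us to a 27.6 kcal/mol barrier at ωB97M-V/def2-TZVP//B3LYP-D3(BJ)/def2-SVP in the gas phase, in free energy (low modes after Grimme, 1 atm), above the separated molecules. The standard state is our last handle, and it leaves us with a 24.9 kcal/mol barrier at ωB97M-V/def2-TZVP//B3LYP-D3(BJ)/def2-SVP in the gas phase, in free energy (harmonic, 1 M), above the separated molecules. With the low modes treated as before, we stand at a 25.7 kcal/mol barrier at ωB97M-V/def2-TZVP//B3LYP-D3(BJ)/def2-SVP in the gas phase, in free energy (low modes after Grimme, 1 M), above the separated molecules.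

Next we turn to the level of theory. Keeping the structures of the saddle point and of the minima on both sides as B3LYP-D3(BJ)/def2-SVP gave them, the barrier in electronic energy above the separated molecules in the gas phase is 5.9 kcal/mol at B3LYP-D3(BJ)/def2-SVP, 15.9 kcal/mol at B3LYP/6-31G(d), 12.8 kcal/mol at M06-2X/def2-TZVP and 11.9 kcal/mol at ωB97M-V/def2-TZVP. Seen from the level behind the geometries, in electronic energy in the gas phase, the change from B3LYP-D3(BJ)/def2-SVP to B3LYP/6-31G(d)//B3LYP-D3(BJ)/def2-SVP raises the barrier, counted from the separated molecules, by 10.0 kcal/mol. Likewise, in electronic energy in the gas phase, the change from B3LYP-D3(BJ)/def2-SVP to M06-2X/def2-TZVP//B3LYP-D3(BJ)/def2-SVP raises the barrier, counted from the separated molecules, by 6.9 kcal/mol.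

Where does the step lead? The path ends in a -30.5 kcal/mol reaction energy at ωB97M-V/def2-TZVP//B3LYP-D3(BJ)/def2-SVP in the gas phase, in electronic energy, between the minima at the two ends of the path. The geometry's own level finds a -25.5 kcal/mol reaction energy at B3LYP-D3(BJ)/def2-SVP in the gas phase, in electronic energy, between the minima at the two ends of the path. The separate molecules give a -36.3 kcal/mol reaction energy at ωB97M-V/def2-TZVP//B3LYP-D3(BJ)/def2-SVP in the gas phase, in electronic energy, between the separate, relaxed molecules of the two sides. The blind forecast of -30.0 kcal/mol for the reaction energy in electronic energy between the separate, relaxed molecules of the two sides at ωB97M-V/def2-TZVP//B3LYP-D3(BJ)/def2-SVP in the gas phase lies 6.3 kcal/mol over the calculated value.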